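`CC[N+:2](=[CH2:7])[O-:4].c1cc(C[C:9]#[CH:1])co1`

Start with the ring: at the saddle point the reacting atoms form a ring of five, walking round C7, N2, O4, C9, C1 and back to C7, in this reaction as drawn: `CC[N+:2](=[CH2:7])[O-:4].c1cc(C[C:9]#[CH:1])co1>>CC[N:2]1[CH2:7][CH:1]=[C:9](Cc2ccoc2)[O:4]1`.

As drawn, from left to right, this step is a 1,3-dipolar cycloaddition of a nitrone to an alkyne.

Reading the left side: C7 is a methylene end, double-bonded to N2. N2 carries the ethyl group and a formal positive charge, and O4 sits on N2 with a formal negative charge. In the other molecule, C1 is the terminal carbon of the triple bond, and C9 carries the methylene link to the furan ring. Two bonds form: C7-C1 and O4-C9. C7-N2 drops to a single bond, and C1-C9 drops to a double bond. In the product, N2 has lost its formal charge and O4 has lost its own.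

The saddle point and the minima on both sides were optimised at B3LYP-D3(BJ)/def2-SVP. Two further levels then come as single points on those structures. How high is the barrier at the geometry's own level? What do the two single points give, and how far is each from the first number?

The setting, unless another is named: electronic energy, B3LYP-D3(BJ)/def2-SVP, the gas phase; a barrier is measured from the separated molecules. The optimised saddle point lies at a 5.8 kcal/mol barrier in electronic energy above the separated molecules at B3LYP-D3(BJ)/def2-SVP in the gas phase. The first single point gives a 12.4 kcal/mol barrier in electronic energy above the separated molecules at M06-2X/def2-TZVP//B3LYP-D3(BJ)/def2-SVP in the gas phase. The second one comes out at a 9.2 kcal/mol barrier in electronic energy above the separated molecules at PBE0-D3(BJ)/def2-TZVP//B3LYP-D3(BJ)/def2-SVP in the gas phase.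

Now the two ends of the step, the separate starting molecules and `CCN1CC=C(Cc2ccoc2)O1`. The geometry's own level has a reaction energy of -52.6 kcal/mol in electronic energy between the separate, relaxed molecules of the two sides at B3LYP-D3(BJ)/def2-SVP in the gas phase. The first single point gives a reaction energy of -50.0 kcal/mol in electronic energy between the separate, relaxed molecules of the two sides at M06-2X/def2-TZVP//B3LYP-D3(BJ)/def2-SVP in the gas phase. The second one gives a reaction energy of -53.8 kcal/mol in electronic energy between the separate, relaxed molecules of the two sides at PBE0-D3(BJ)/def2-TZVP//B3LYP-D3(BJ)/def2-SVP in the gas phase.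

Last, each barrier against the geometry's own level, in the same order. Taking the first single point, in electronic energy in the gas phase, the change from B3LYP-D3(BJ)/def2-SVP to M06-2X/def2-TZVP//B3LYP-D3(BJ)/def2-SVP raises the barrier, counted from the separated molecules, by 6.6 kcal/mol. Taking the second, in electronic energy in the gas phase, the change from B3LYP-D3(BJ)/def2-SVP to PBE0-D3(BJ)/def2-TZVP//B3LYP-D3(BJ)/def2-SVP raises the barrier, counted from the separated molecules, by 3.4 kcal/mol.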